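Bonds to make in `Cl[C:3](=[CH2:5])[CH:9]=[O:2].C1C[CH:1]=[CH:7]O1>>Cl[C:3]1=[CH:9][O:2][C@H:7]2OCC[C@H:1]2[CH2:5]1`: C5-C1 and O2-C7. As drawn, from left to right, this step is a hetero-Diels-Alder reaction of a heterodiene with an alkene. The heterodiene is an unsaturated aldehyde, a four-atom chain: C5, a methylene end, is double-bonded to C3; C3 carries the chlorine and is joined to C9; C9, the aldehyde carbon, carries one hydrogen and is double-bonded to O2. The alkene is a cyclic enol ether, a five-membered ring with one oxygen and the double bond C1-C7. C7 bears the ring oxygen and one hydrogen; C1 bears one hydrogen and a ring methylene. C5-C1 forms between the methylene end and C1, and O2-C7 forms between the aldehyde oxygen and C7. In the same step C5-C3 drops to a single bond, C9-O2 drops to a single bond, C1-C7 drops to a single bond, and C3-C9 rises to a double bond. New in the product is a six-membered ring fused to the five-membered one at C1 and C7, with the chlorine on its double bond; C7 now bears two oxygens, and C1 and C7 are stereocentres. Both barriers count from the separated molecules, at B3LYP-D3(BJ)/def2-SVP in the gas phase, with geometries and harmonic frequencies of that level; in this class two molecules meet at the saddle point. This step's numbers are for its exo transition state, which lies above the endo one. At absolute zero the vibrations still hold energy, the zero-point energy; its change up to the saddle point corrects the electronic barrier. The electronic barrier of this step, 9.9 kcal/mol, becomes 11.9 kcal/mol with zero-point energy: the correction amounts to +2.0 kcal/mol. 153 of this class's steps give a median correction of +1.7 kcal/mol; their middle four fifths span +1.4 kcal/mol to +2.0 kcal/mol; the step told here lies at the upper end of that range. An estimate for a further step of the class: its electronic barrier and 1.7 kcal/mol on top, give or take 0.3 kcal/mol; at least four counted steps in five bear that out. Applied here the rule yields 11.6 kcal/mol, the calculation 11.9 kcal/mol; that leaves 0.3 kcal/mol, which is inside the margin. With the geometries unchanged, a better level, ωB97M-V/def2-TZVP, gives this step an electronic barrier of 17.3 kcal/mol.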